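A: When this ketene meets this alkyne, what happens to the bonds, and in which order?

B: Let us begin at the reactant end, with the two molecules as drawn, and read the whole change off the structures: `O=[C:6]=[C:2](F)F.C[Si](C)(C)C[C:9]#[CH:4]>>C[Si](C)(C)C[C:9]1=[CH:4][C:2](F)(F)[C:6]1=O`. On the left, the ketene `O=[C:6]=[C:2](F)F` has C6 bonded doubly to its oxygen and doubly to C2, and C2 carries both fluorines. Beside it, the alkyne `[CH:4]#[C:9]C[Si](C)(C)C` has a triple bond between C9 and C4: C4 carries the hydrogen, and C9 carries the methylene group that leads on to the silicon with its three methyl groups.

As drawn, from left to right, this step is a [2+2] cycloaddition of a ketene with an alkyne to a cyclobutenone.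

Compare the two sides and you see that two bonds form. C2-C4 joins the fluorine-bearing carbon to the hydrogen-bearing alkyne carbon, and C6-C9 joins the carbonyl carbon to the alkyne carbon that carries the methylene group. The drawn product holds a four-membered ring. That ring runs through C6, C2, C4 and C9, with the oxygen still on C6 and both fluorines still on C2. C2-C6 drops to a single bond, and C9-C4 drops to a double bond.

The setting, unless another is named: electronic energy, B3LYP-D3(BJ)/def2-SVP, the gas phase, with a barrier measured from the complex of the two partners. Throughout, by bond order is meant the Wiberg bond order in the IAO basis, by charge the IAO charge.

Now look at the atom pairs, C2 with C4 and C6 with C9: at 1% of the stretch of the path in which the bonds change, the electronic energy at B3LYP-D3(BJ)/def2-SVP in the gas phase is 3.0 kcal/mol above the complex of the two partners, with C2-C4 at 2.88 Å (bond order 0.02), C6-C9 at 2.41 Å (0.10).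

Where does the transition state lie? 20% of the stretch of the path in which the bonds change lies before the transition state.

How high is it? The calculation gives a 6.8 kcal/mol barrier at B3LYP-D3(BJ)/def2-SVP in the gas phase, in electronic energy, above the complex of the two partners. Beside that barrier stands a 9.0 kcal/mol barrier at ωB97M-V/def2-TZVP//B3LYP-D3(BJ)/def2-SVP in the gas phase, in electronic energy, above the complex of the two partners.

Do the two new bonds change together or one after the other? Along the path C6-C9 changes before C2-C4. C6-C9 reaches half of its change at 24% of the stretch of the path in which the bonds change, and C2-C4 reaches half of its change at 64% of that stretch.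

Which of them has come further at the transition state? At the transition state, C2-C4 is less advanced than C6-C9.

How far have the bond changes come there? Judged by how far the bond changes have come at the transition state, 25% on average (under 40% early, over 60% late), the transition state is early; the per cent of the stretch says where it lies on the way, which is another measure. The path runs in one stage.

Now return to C2, C4, C6 and C9: at 50% of the stretch of the path in which the bonds change, the electronic energy at B3LYP-D3(BJ)/def2-SVP in the gas phase is 2.7 kcal/mol above the complex of the two partners, with C2-C4 at 2.45 Å (bond order 0.36), C6-C9 at 1.57 Å (0.77). At 50% of that stretch the path is not yet at its end: the energy there lies 71.8 kcal/mol above the minimum at the product end of the path. The step comes with a -69.1 kcal/mol reaction energy at B3LYP-D3(BJ)/def2-SVP in the gas phase, in electronic energy, between the minima at the two ends of the path.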